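`[CH2:1]=[N+:3]=[N-:9].C[C:5](CO)=[CH2:7]>>C[C@:5]1(CO)[N:9]=[N:3][CH2:1][CH2:7]1`

`[CH2:1]=[N+:3]=[N-:9].C[C:5]([N+](=O)[O-])=[CH2:7]>>C[C@@:5]1([N+](=O)[O-])[N:9]=[N:3][CH2:1][CH2:7]1`

Read from left to right, both reactions drawn here are of one class: each is a 1,3-dipolar cycloaddition of a diazo compound to an alkene.

The two drawings differ at a single place, the group on C5: a hydroxymethyl group in the hydroxymethyl member and a nitro group in the nitro member. The dipole is diazomethane in both members, with C1 as its carbon, N3 as its central nitrogen and N9 as its terminal nitrogen. Each alkene has a methylene end at C7, and its other alkene carbon, C5, bears a methyl group and the varied group. In both reactions, C1-C7 forms and N9-C5 forms. C7-C5 drops to a single bond, and C1-N3 drops to a single bond; no bond is drawn as breaking outright. The varied group thus stands directly on a reacting atom, the one that takes up N9. Each product is a five-membered ring of C1, C7, C5, N9 and N3.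

At 1.0 kcal/mol or less a gap counts as too close to call; each structure is optimised at B3LYP-D3(BJ)/def2-SVP, and the harmonic frequencies are computed on it at the same level; a barrier means, for both members, the height above the separated molecules; the level and the medium stay the same throughout: B3LYP-D3(BJ)/def2-SVP, in the gas phase; for the free energies every molecule counts as an ideal gas at 1 atm and 298.15 K; two freely moving molecules have become one body at the saddle point, which trades translation and rotation for vibration, and the free energy counts this trade where the electronic energy does not.

In electronic energy one finds a barrier of 13.0 kcal/mol for the hydroxymethyl member and of 5.6 kcal/mol for the nitro member: the nitro member has the lower one, by 7.4 kcal/mol.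

The hydroxymethyl member comes to a barrier of 26.2 kcal/mol in free energy, the nitro member to one of 19.3 kcal/mol; the gap is 6.9 kcal/mol, and the lower barrier is the nitro member's.

Going from electronic energy to free energy, the barrier of the hydroxymethyl member moves by +13.2 kcal/mol, that of the nitro member by +13.7 kcal/mol; the nitro member's barrier less the hydroxymethyl member's makes a gap of -7.4 kcal/mol before the change and of -6.9 kcal/mol after, a move of 0.5 kcal/mol.

Across 122 counted pairs of 139 reactions in this class, the same change of the kind of energy moves a barrier by 13.7 kcal/mol in the median and a pair's gap by 0.5 kcal/mol, sizes without sign; eight of ten gaps move by 1.0 kcal/mol or less; 102 of the pairs have a gap that is called in electronic energy: in free energy the order is kept in 99 of these, turned round in none and too close to call in 3; this pair is one of those counted.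

For a further pair of this class, take the gap in electronic energy as the estimate of the gap in free energy, usually to within 1.0 kcal/mol; against a gap's 0.5 kcal/mol, a barrier's own median move is 13.7 kcal/mol: twice as much or more; none of these numbers says how accurate the harmonic treatment is.

The gap of this pair moves by 0.5 kcal/mol, which lies within the 1.0 kcal/mol of eight in ten; the nitro member has the lower barrier in electronic energy and in free energy alike: the order holds.

How often such an estimate holds was counted on some computed cases of the class; for further cases it may hold less often.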